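For the reaction `c1ccc([CH:4]=[N+:3]=[N-:5])cc1.COC(=O)[C:8]#[C:9]C(F)(F)F>>COC(=O)[C:8]1=[C:9](C(F)(F)F)[C@H:4](c2ccccc2)[N:3]=[N:5]1`, which bonds have to change, and how high is the barrier?

Two bonds have to be made, C4-C9 and N5-C8, and no bond has to break outright. C4-N3 drops to a single bond and C9-C8 drops to a double bond. N5-N3 is drawn as a double bond on both sides of the arrow.

Let us read that off the structures slowly. Take the left-hand molecule, the diazo compound. C4 carries the phenyl ring and one hydrogen, and a double bond joins it to N3, which bears a formal positive charge. N3 is joined in turn to N5, the end atom of the chain, which bears a formal negative charge. The chain of C4, N3 and N5 has two ends, C4 and N5, and these are the two atoms that receive a new bond.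

Now take the right-hand molecule, an alkyne. C8 carries the ester group, C9 carries the trifluoromethyl group, and a triple bond joins C8 and C9. Each alkyne carbon takes one end of the chain: C4 bonds to C9, and N5 bonds to C8. The drawn product therefore has the ester group on the carbon joined to nitrogen, and the trifluoromethyl group on the carbon joined to C4.

Walk round that product and you pass C4, N3, N5, C8 and C9 and arrive at C4 again, a ring of five atoms. In this ring C4 is a saturated carbon carrying hydrogen, the phenyl ring, N3 and C9. The formal charges of the diazo compound are absent from the product. Both new bonds form in the same step, and at the saddle point the reacting atoms form a ring of five atoms.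

Each number in a solvent rests on single points at the gas-phase geometries, in electronic energy at B3LYP-D3(BJ)/def2-SVP, and is set against the gas phase; the barrier is counted from the complex of the two partners; up to 0.5 kcal/mol counts as about the same. In the calculation the step has a barrier of 11.4 kcal/mol in the gas phase. Acetonitrile lowers the barrier by 2.1 kcal/mol in the conductor-like model and lowers it by 1.7 kcal/mol in SMD. Toluene lowers the barrier by 1.1 kcal/mol in the conductor-like model and lowers it by 0.8 kcal/mol in SMD. In the conductor-like model the barrier comes out 1.0 kcal/mol lower in acetonitrile than in toluene. By charge is meant the IAO charge. The labelled atoms are C4 with its phenyl ring, N3 and N5 of the diazo group, and the alkyne carbons C8 and C9; at them C4-C9 and N5-C8 form, C4-N3 drops to a single bond and C9-C8 drops to a double bond. The labelled atoms bear 0.13 e less charge, whatever its sign, at the transition state than at the reactant end of the path. Take 100 steps computed alike whose labelled atoms bear over 0.10 e less charge, signs aside, at the transition state: acetonitrile in the conductor-like model lowers the barrier in 31 of them, leaves it about the same in 36 and raises it in 33; this step is among the 31 with the lower barrier; in SMD acetonitrile lowers this step's barrier.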